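`N/[CH:5]=[CH:9]/[CH:3]=[C:2](O)O`

Student: How much does the barrier of this ring closure move when the level of theory is changed?

Tutor: Let us begin with the bonds. Only one bond is made: C2-C5 forms, and it joins the two ends of the carbon chain of `N/[CH:5]=[CH:9]/[CH:3]=[C:2](O)O`. Nothing breaks. The other changes are changes of order along the chain. C2-C3 drops to a single bond. C5-C9 drops to a single bond as well. Between them, C3-C9 rises to a double bond. C2 carries two hydroxyl groups and C5 carries the amino group, and both carbons keep these groups in `N[CH:5]1[C:2](O)(O)[CH:3]=[CH:9]1`, where the carbons make up a ring of four atoms as drawn. At the saddle point the reacting atoms C2, C3, C9 and C5 form a ring of four atoms.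

Now to the way the energies were obtained. The saddle point and the minima on both sides of it were optimised at B3LYP-D3(BJ)/def2-SVP in the gas phase. At each of the other two levels the energy was then taken on those same structures, with nothing optimised again. Before any energy appears we need a convention: barriers are counted from the minimum at the reactant end of the path; unless something else is named they are given in electronic energy, in the gas phase, at B3LYP-D3(BJ)/def2-SVP.

Your question then splits into smaller ones. What happens to the barrier when the level is exchanged for B3LYP/def2-SVP? What happens when it is exchanged for M06-2X/def2-TZVP? How high is the barrier at each of the three levels? And how does the product end of the path lie against the reactant end?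

I take the shifts before the barriers themselves, starting from the level of the geometry each time. For the sister level, going from B3LYP-D3(BJ)/def2-SVP to B3LYP/def2-SVP//B3LYP-D3(BJ)/def2-SVP, in electronic energy in the gas phase, moves the barrier, counted from the minimum at the reactant end of the path, by 1.0 kcal/mol, which counts as about the same. For the remaining level, going from B3LYP-D3(BJ)/def2-SVP to M06-2X/def2-TZVP//B3LYP-D3(BJ)/def2-SVP, in electronic energy in the gas phase, raises the barrier, counted from the minimum at the reactant end of the path, by 1.5 kcal/mol.

With the shifts in hand, here are the heights: with the saddle point and the minima on both sides kept as optimised at B3LYP-D3(BJ)/def2-SVP, the barrier in electronic energy above the minimum at the reactant end of the path in the gas phase comes to 40.3 kcal/mol at B3LYP-D3(BJ)/def2-SVP, 41.2 kcal/mol at B3LYP/def2-SVP and 41.7 kcal/mol at M06-2X/def2-TZVP.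

That leaves the two ends of the path. At the level of the geometry the calculation finds a reaction energy in electronic energy between the minima at the two ends of the path at B3LYP-D3(BJ)/def2-SVP in the gas phase that comes to 17.7 kcal/mol. Next in the same order stands a reaction energy in electronic energy between the minima at the two ends of the path at B3LYP/def2-SVP//B3LYP-D3(BJ)/def2-SVP in the gas phase that comes to 18.3 kcal/mol. The series closes with a reaction energy in electronic energy between the minima at the two ends of the path at M06-2X/def2-TZVP//B3LYP-D3(BJ)/def2-SVP in the gas phase that comes to 14.5 kcal/mol.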